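Notes to self on the fragmentation of `COCCC=O`, labelled `CO[CH2:6][CH2:5][CH:4]=O`. Start with what sits where. C6 carries the methoxy oxygen, two hydrogens (H6 is the one that counts) and C5. C5 is a plain methylene between C6 and C4. C4 is the aldehyde carbon, double-bonded to its oxygen and carrying its own hydrogen. The products are the enol ether `C=COC` and formaldehyde `C=O`.

Bookkeeping from the drawings. C6-H6 breaks. C4-H6 forms. C5-C4 breaks, which sets the formaldehyde free. C6-C5 rises to a double bond. The reacting atoms C6, C5, C4 and H6 make a ring of four atoms at the transition state.

What would one expect without numbers? The forecaster reasoned that a four-centre hydrogen shift should be costly, because the hydrogen would have to be shared between two carbons held close to each other. It expected the methoxy group to steady positive character at C6, so that H6 would travel like a hydride toward the carbonyl carbon. The forecaster thought this polar help should bring the cost down, but that the barrier would remain very high. The forecaster assumed that the departure of H6 from C6 would be the driving motion, so it expected C6-H6 to change before C4-H6. It expected the carbon-carbon cleavage to trail the hydrogen migration, and on that ground it guessed a path in two stages. The transition state should, to the forecaster, sit about midway.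

Conventions, so I do not mix things up later: unless something else is named, an energy here is an electronic energy at B3LYP-D3(BJ)/def2-SVP in the gas phase, and a barrier is counted from the minimum at the reactant end of the path. Also, the bond orders are of Wiberg's kind, in the IAO basis.

Where is the top of the path? The calculation says that the transition state comes at 38% of the stretch of the path in which the bonds change. For the height it gives a barrier of 69.5 kcal/mol in electronic energy above the minimum at the reactant end of the path at B3LYP-D3(BJ)/def2-SVP in the gas phase. Single points on the same geometries give a barrier of 71.7 kcal/mol in electronic energy above the minimum at the reactant end of the path at ωB97M-V/def2-TZVP//B3LYP-D3(BJ)/def2-SVP in the gas phase. On the height, the blind forecast of 68.0 kcal/mol for the barrier in electronic energy above the minimum at the reactant end of the path at B3LYP-D3(BJ)/def2-SVP in the gas phase came out 1.5 kcal/mol too low, which counts as a hit. On where the saddle sits, the blind forecast that the transition state would be central holds: judged by how far the bond changes have come, the transition state is central.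

Now walk along the path and watch the hydrogen between its two carbons. For the old bond, C6-H6 reaches half of its change at 26% of the stretch of the path in which the bonds change. For the new one, C4-H6 reaches half of its change at 30% of that stretch. On the sequence of these two, the blind forecast that C6-H6 would change before C4-H6 along the path does not hold: along the path C6-H6 and C4-H6 change together.

Next thing to look at is the carbon-carbon bond, at a point beyond the saddle. The calculation finds that at 50% of the stretch of the path in which the bonds change the electronic energy at B3LYP-D3(BJ)/def2-SVP in the gas phase is 65.2 kcal/mol above the minimum at the reactant end of the path, with C4-H6 at 1.17 Å (bond order 0.81), C6-H6 at 1.96 Å (0.05), C5-C4 at 1.75 Å (0.59). How does the cleavage stand relative to the hydrogen transfer? Here C5-C4 reaches half of its change at 57% of the stretch of the path in which the bonds change. As for the sequence, along the path C6-H6 changes before C5-C4, and along the path C4-H6 changes before C5-C4.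

What remains is to see how the two fragments stand where the bond changes end. According to the calculation, at 100% of the stretch of the path in which the bonds change the electronic energy at B3LYP-D3(BJ)/def2-SVP in the gas phase is 38.6 kcal/mol above the minimum at the reactant end of the path, with C4-H6 at 1.13 Å (bond order 0.90), C6-H6 at 2.39 Å (0.00), C5-C4 at 2.27 Å (0.15).

Last question: does the trailing cleavage count as a separate stage? On the shape of the path, the blind forecast that the path would run in two stages does not hold: the path has a single stage.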